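What sits on and next to the reacting atoms in `O=c1o[c:7](-c2ccccc2)[cH:4][cH:2][cH:9]1.OC[C:1]#[CH:6]>>O=C1O[C@@:7]2(c3ccccc3)[CH:4]=[CH:2][C@@H:9]1[C:1](CO)=[CH:6]2`?

The step drawn here, read from left to right, is a Diels-Alder reaction of a 2-pyrone with an alkyne.

The pyrone is a six-membered ring. In it, a ring oxygen joins C7 to a carbonyl carbon, and that carbonyl carbon is bonded to C9. C7 carries a phenyl group and no hydrogen, while C4, C2 and C9 carry one hydrogen each. The alkyne is a three-carbon chain: C6 is its end and bears one hydrogen, and C1 bears a hydroxymethyl group.

Which new bonds stand on the product side? C9-C1 forms and C7-C6 forms. The alkyne carbon with the hydroxymethyl group is bonded to the ring carbon next to the carbonyl carbon, and the alkyne carbon with the hydrogen is bonded to the ring carbon with the phenyl group.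

Which drawn bonds are gone, and which change order? No drawn bond breaks. Written with alternating bonds, the pyrone ring has double bonds at C4-C7 and C9-C2. Each of these drops to a single bond, and C2-C4 rises to a double bond. C1-C6, a triple bond in the alkyne, is a double bond in the product.

What is the product? It is one bicyclic molecule with C7 and C9 as bridgeheads. Three bridges link them: the ring oxygen with the carbonyl carbon, C4 with C2, and C6 with C1. C7 is bonded to the oxygen, the phenyl group, C4 and C6. C9 is bonded to the carbonyl carbon, C2, C1 and one hydrogen.

A reaction energy is the difference between the separate, relaxed molecules of the two sides; both levels are run on one set of geometries, from B3LYP-D3(BJ)/def2-SVP; the energies are electronic, in the gas phase.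

The reaction energy of this step is -25.0 kcal/mol at B3LYP/def2-SVP, -34.3 kcal/mol at B3LYP-D3(BJ)/def2-SVP: a shift of -9.3 kcal/mol.

Within the class, over 389 counted steps, the median shift is -9.0 kcal/mol, with eight of ten between -10.6 kcal/mol and -7.8 kcal/mol; this step, one of those counted, lies inside that span.

As to a further step of the class, take 9.0 kcal/mol off its reaction energy at B3LYP/def2-SVP to estimate the one at B3LYP-D3(BJ)/def2-SVP, allowing 1.6 kcal/mol, that span's farthest reach from its median; such a margin covers the move from one level to the other and says nothing of the error left at the second.

Applied to this step, the rule turns -25.0 kcal/mol into -34.0 kcal/mol (less 9.0 kcal/mol); the calculation at B3LYP-D3(BJ)/def2-SVP has -34.3 kcal/mol; the difference, 0.3 kcal/mol, is inside the margin.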